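The azide `COC(=O)[N:4]=[N+:3]=[N-:1]` carries an ester group on N4, at one end of its three-nitrogen chain, while N1 at the other end bears no substituent. The alkene `[CH2:6]=[C:7](C)Oc1ccccc1` also has two distinct ends: C7 bears a methyl group and a phenoxy group, and C6 is a bare methylene end. Each partner thus offers two unlike termini, and they can meet in two orientations. Either way two bonds form and a ring of five atoms closes. The double bond between C6 and C7 drops to a single bond on both routes, and so does N4-N3.

On the path named substituted carbon at terminal nitrogen, N4-C6 and N1-C7 form, as drawn in `COC(=O)[N:4]=[N+:3]=[N-:1].C[C:7](Oc1ccccc1)=[CH2:6]>>COC(=O)[N:4]1[N:3]=[N:1][C@:7](C)(Oc2ccccc2)[CH2:6]1`. On the path named substituted carbon at substituted nitrogen, N4-C7 and N1-C6 form, as drawn in `COC(=O)[N:4]=[N+:3]=[N-:1].C[C:7](Oc1ccccc1)=[CH2:6]>>COC(=O)[N:4]1[N:3]=[N:1][CH2:6][C@:7]1(C)Oc1ccccc1`.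

The forecaster reasoned that the ester group on N4 would pull electron density out of the nitrogen chain. It reasoned that the phenoxy oxygen would push density onto C6. The forecaster argued that C6 should then be the nucleophilic site and N1 the electrophilic one. A bond between N1 and C6 would then force C7 onto N4. The other orientation would set C6 against the nitrogen bearing the ester group, a mismatch of polarity in the forecaster's view. The forecaster expected that the substituted carbon at substituted nitrogen path would have the lower barrier. It thought that the mismatch would open a definite gap between the two barriers.

The level is ωB97M-V/def2-TZVP//B3LYP-D3(BJ)/def2-SVP in the gas phase, the energies are given in electronic energy and a barrier is counted from the separated molecules, unless something else is named. On the barriers themselves, the blind forecast that the substituted carbon at substituted nitrogen path would have the lower barrier holds: the barrier in electronic energy above the separated molecules at ωB97M-V/def2-TZVP//B3LYP-D3(BJ)/def2-SVP in the gas phase on the substituted carbon at substituted nitrogen path, 20.0 kcal/mol, is lower than that on the substituted carbon at terminal nitrogen path, 23.8 kcal/mol. Now the size of the gap: the blind forecast of 5.0 kcal/mol for the gap by which the substituted carbon at substituted nitrogen path would lie below the other, both barriers taken in electronic energy above the separated molecules at ωB97M-V/def2-TZVP//B3LYP-D3(BJ)/def2-SVP in the gas phase, came out 1.2 kcal/mol too large, which counts as a hit.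

The substituted carbon at substituted nitrogen path is favoured over the substituted carbon at terminal nitrogen path, of the paths computed, and in the calculation the barrier in electronic energy above the separated molecules at ωB97M-V/def2-TZVP//B3LYP-D3(BJ)/def2-SVP in the gas phase of the substituted carbon at substituted nitrogen path lies 3.8 kcal/mol below that of the substituted carbon at terminal nitrogen path. For comparison, the barrier in electronic energy above the separated molecules at B3LYP-D3(BJ)/def2-SVP in the gas phase on the substituted carbon at substituted nitrogen path, 11.0 kcal/mol, is lower than that on the substituted carbon at terminal nitrogen path, 15.6 kcal/mol. Turning to the products, the reaction energy in electronic energy between the separate, relaxed molecules of the two sides at ωB97M-V/def2-TZVP//B3LYP-D3(BJ)/def2-SVP in the gas phase on the substituted carbon at terminal nitrogen path, -29.7 kcal/mol, and that on the substituted carbon at substituted nitrogen path, -29.7 kcal/mol, are about the same.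

What, then, separates the two transition states? In each, the reacting atoms form a ring of five atoms. The charges are IAO charges and the bond orders are of Wiberg's kind, in the IAO basis, at B3LYP-D3(BJ)/def2-SVP. The transition state is early in both paths, and the mean share of their change in bond order that the two forming bonds have made at the transition state of the substituted carbon at terminal nitrogen path, 35%, and that at the transition state of the substituted carbon at substituted nitrogen path, 32%, are about the same.

The two forming bonds are where the structures part. N4-C6 and N1-C7 are about equally far along at the transition state of the substituted carbon at terminal nitrogen path, whereas at the transition state of the substituted carbon at substituted nitrogen path, N4-C7 is less advanced than N1-C6. Expressed as one number, the synchronicity at the transition state of the substituted carbon at terminal nitrogen path, 0.96, is larger than that at the transition state of the substituted carbon at substituted nitrogen path, 0.58.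

Charge offers the other contrast, and the two ends of the nitrogen chain can be taken in turn. At the unsubstituted end, the charge on N1 at the transition state of the substituted carbon at substituted nitrogen path, -0.12 e, is more positive than that at the transition state of the substituted carbon at terminal nitrogen path, -0.16 e. At the end bearing the ester group, the charge on N4 at the transition state of the substituted carbon at substituted nitrogen path, -0.30 e, is more negative than that at the transition state of the substituted carbon at terminal nitrogen path, -0.21 e.

Does the charge on N4 at the transition state go along with the barrier here?

In this pair the lower barrier in electronic energy above the separated molecules at ωB97M-V/def2-TZVP//B3LYP-D3(BJ)/def2-SVP in the gas phase goes with the more negative charge on N4 at the transition state.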